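The groups at the reacting atoms can be read directly from the drawing: `C[CH:6]=[C:5]=O.CC(C)C=[C:4]=[O:3]>>CC(C)/C=[C:4]1/[C@H:6](C)[C:5](=O)[O:3]1`. The step drawn here, read from left to right, is a [2+2] cycloaddition of two ketenes to a 4-alkylidene beta-lactone (the diketene type).

In the methyl-bearing ketene, C6 is the outer carbon of the ketene unit. It bears a methyl group and a hydrogen and is double-bonded to C5. C5 is the central carbon, with a double bond to C6 on one side and a double bond to an oxygen on the other, and it carries no further substituent. In the isopropyl-bearing ketene, the labelled atoms are the central carbon C4 and its oxygen O3, joined by the double bond C4-O3. The outer carbon of this molecule carries no label. It bears the isopropyl group and a hydrogen and is double-bonded to C4.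

The methyl-bearing ketene reacts at its carbon-carbon double bond, C6-C5, and the isopropyl-bearing ketene reacts at its carbon-oxygen double bond, C4-O3. Two bonds form. C6-C4 joins the outer carbon of the methyl-bearing ketene to the central carbon of its partner, and C5-O3 joins the central carbon of the methyl-bearing ketene to the oxygen of its partner. C6-C5 drops to a single bond, and C4-O3 drops to a single bond. The double bond from C5 to its oxygen and the double bond from C4 to the isopropyl-bearing carbon remain as drawn.

The product, `CC(C)/C=[C:4]1\[O:3][C:5](=O)[C@H:6]1C`, has a new four-membered ring of C4, C6, C5 and O3. In it, C6 is a stereocentre, C5 is a carbonyl carbon, and C4 carries the exocyclic double bond.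

Both barriers count from the separated molecules, at B3LYP-D3(BJ)/def2-SVP in the gas phase, with geometries and harmonic frequencies of that level; in this class two molecules meet at the saddle point. The energy that vibrations keep at absolute zero, the zero-point energy, differs between starting point and saddle point: that difference is added. 17.3 kcal/mol in electronic energy, 18.8 kcal/mol with zero-point energy: a correction of +1.5 kcal/mol. In the 272 reactions counted for this class the median correction is +1.3 kcal/mol, four in five from +0.8 kcal/mol to +1.9 kcal/mol. Among these reactions a correction of +1.3 kcal/mol brought the electronic barrier to the one with zero-point energy, within a margin of 0.6 kcal/mol, in at least four cases in five. Here: 17.3 kcal/mol plus 1.3 kcal/mol makes 18.6 kcal/mol, against 18.8 kcal/mol computed: 0.2 kcal/mol apart, inside the margin.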